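Two bonds have to change in `C[C:6](=[O:1])/[CH:8]=[C:3](/c1ccc(F)cc1)[CH3:7]>>C/[C:6]([OH:1])=[CH:8]/[C:3](c1ccc(F)cc1)=[CH2:7]`: H7-O1 forms and H7-C7 breaks. H7 starts on the methyl carbon C7, which is attached to C3, and ends on the oxygen O1. The chain of atoms that links the two ends runs C7, C3, C8, C6, O1.

As drawn, from left to right, this step is a [1,5] sigmatropic shift of hydrogen from a methyl group, cis to the carbonyl group, to the oxygen of an enone or enal, giving a dienol.

What becomes of the chain once the hydrogen has moved? The drawn structures settle this. C7-C3 rises to a double bond and C8-C6 rises to a double bond, while C3-C8 drops to a single bond and C6-O1 drops to a single bond. The fluorophenyl ring on C3 and the remaining methyl group on C6 take part in none of these drawn changes.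

Which structures carry the energies? The saddle point and the minima on both sides were optimised at B3LYP-D3(BJ)/def2-SVP, and every other level here is a single point on those geometries. Two questions are then open: how high is the barrier, and how far does its number differ from level to level?

What follows is electronic energy at B3LYP-D3(BJ)/def2-SVP in the gas phase, with each barrier counted from the reactant at its lowest located minimum, wherever nothing else is named. This step faces a barrier that comes to 26.0 kcal/mol in electronic energy above the reactant at its lowest located minimum at B3LYP-D3(BJ)/def2-SVP in the gas phase.

What do the other levels give on the same structures? The same functional with a second basis set gives a barrier that comes to 26.9 kcal/mol in electronic energy above the reactant at its lowest located minimum at B3LYP-D3(BJ)/def2-TZVP//B3LYP-D3(BJ)/def2-SVP in the gas phase. A further functional on that second basis set gives a barrier that comes to 28.0 kcal/mol in electronic energy above the reactant at its lowest located minimum at M06-2X/def2-TZVP//B3LYP-D3(BJ)/def2-SVP in the gas phase. The last functional, again on that basis set, gives a barrier that comes to 28.4 kcal/mol in electronic energy above the reactant at its lowest located minimum at ωB97M-V/def2-TZVP//B3LYP-D3(BJ)/def2-SVP in the gas phase.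

What separates the dienol product from the reactant at each of these levels? For the level of the geometry, the step has a reaction energy that comes to 10.1 kcal/mol in electronic energy between the reactant and the product, each at its lowest located minimum at B3LYP-D3(BJ)/def2-SVP in the gas phase. The second basis set gives a reaction energy that comes to 9.4 kcal/mol in electronic energy between the reactant and the product, each at its lowest located minimum at B3LYP-D3(BJ)/def2-TZVP//B3LYP-D3(BJ)/def2-SVP in the gas phase. The next functional gives a reaction energy that comes to 7.4 kcal/mol in electronic energy between the reactant and the product, each at its lowest located minimum at M06-2X/def2-TZVP//B3LYP-D3(BJ)/def2-SVP in the gas phase. The last one gives a reaction energy that comes to 9.1 kcal/mol in electronic energy between the reactant and the product, each at its lowest located minimum at ωB97M-V/def2-TZVP//B3LYP-D3(BJ)/def2-SVP in the gas phase.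

How big is each shift of the barrier, then, against the level of the geometry? The answer comes in the same order of levels, beginning with the second basis set. Set against B3LYP-D3(BJ)/def2-SVP, B3LYP-D3(BJ)/def2-TZVP//B3LYP-D3(BJ)/def2-SVP moves the barrier, counted from the reactant at its lowest located minimum, by 0.9 kcal/mol: the two values count as about the same; both barriers are in electronic energy in the gas phase. The next functional comes after it. Set against B3LYP-D3(BJ)/def2-SVP, M06-2X/def2-TZVP//B3LYP-D3(BJ)/def2-SVP raises the barrier, counted from the reactant at its lowest located minimum, by 2.0 kcal/mol; both barriers are in electronic energy in the gas phase. One level remains. Set against B3LYP-D3(BJ)/def2-SVP, ωB97M-V/def2-TZVP//B3LYP-D3(BJ)/def2-SVP raises the barrier, counted from the reactant at its lowest located minimum, by 2.4 kcal/mol; both barriers are in electronic energy in the gas phase.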